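What has to be known before anything is said about four rival paths? Start with the ring in which the bonds change. The diene `C/[CH:1]=[CH:2]/[CH:8]=[CH:5]/C#N` brings four carbons, C1, C2, C8 and C5; the alkene `N#C/[CH:9]=[CH:4]/Cl` brings C9 and C4. In each path the reacting atoms form a ring of six atoms at the transition state, and a cyclohexene comes out.

C1 carries the methyl group and C5 a cyano group. On the alkene, C9 carries a cyano group and C4 the chlorine. The alkene can be laid against the diene in two orientations. In paths 4 and 3 the new bonds are C1-C4 and C5-C9, which puts the two cyano-bearing carbons next to each other in the product. In paths 1 and 2 the new bonds are C1-C9 and C5-C4, which puts the chlorine-bearing carbon between the two cyano-bearing ones. Each orientation comes in two shapes: paths 4 and 2 are exo, paths 1 and 3 are endo. In all four, C2-C8 rises to a double bond, while C1-C2, C8-C5 and the alkene bond each drop to a single bond. Path 4 is written out as `C/[CH:1]=[CH:2]/[CH:8]=[CH:5]/C#N.N#C/[CH:9]=[CH:4]/Cl>>C[C@@H:1]1[CH:2]=[CH:8][C@H:5](C#N)[C@@H:9](C#N)[C@@H:4]1Cl`, and path 1 gives `C[C@H]1C=C[C@@H](C#N)[C@H](Cl)[C@H]1C#N`.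

Three questions are open. How far have the two new bonds come at each saddle point? How high is each barrier from the common zero? And does the calculation separate the paths?

The first question needs a measure: the bond orders are of Wiberg's kind, in the IAO basis, at B3LYP-D3(BJ)/def2-SVP. On path 4, C1-C4 has made 44% of its change in bond order at the transition state of path 4, and C5-C9 has made 31% of its change in bond order. The same saddle point has a synchronicity of 0.83 at the transition state of path 4. Turning to path 1, C1-C9 has made 37% of its change in bond order at the transition state of path 1, and C5-C4 has made 37% of its change in bond order. Put as a sequence, at the transition state of path 1, C5-C4 and C1-C9 are about equally far along, with a synchronicity of 0.99 at the transition state of path 1. On path 2, C1-C9 has made 36% of its change in bond order at the transition state of path 2, and C5-C4 has made 40% of its change in bond order; here the calculation finds a synchronicity of 0.95 at the transition state of path 2. On path 3, C1-C4 has made 42% of its change in bond order at the transition state of path 3, and C5-C9 has made 33% of its change in bond order, beside a synchronicity of 0.88 at the transition state of path 3. Where along the way do these saddle points lie? By the bond orders, the transition state is early in all four paths.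

Now the heights, and a convention is needed for them: the level is ωB97M-V/def2-TZVP//B3LYP-D3(BJ)/def2-SVP in the gas phase and the energies are given in electronic energy, unless something else is named; a barrier is counted from the separated molecules. Path 4 has a 21.8 kcal/mol barrier in electronic energy above the separated molecules at ωB97M-V/def2-TZVP//B3LYP-D3(BJ)/def2-SVP in the gas phase on path 4. Path 1 shows a 21.1 kcal/mol barrier in electronic energy above the separated molecules at ωB97M-V/def2-TZVP//B3LYP-D3(BJ)/def2-SVP in the gas phase on path 1. Path 2 comes to a 20.7 kcal/mol barrier in electronic energy above the separated molecules at ωB97M-V/def2-TZVP//B3LYP-D3(BJ)/def2-SVP in the gas phase on path 2. Path 3 has a 21.9 kcal/mol barrier in electronic energy above the separated molecules at ωB97M-V/def2-TZVP//B3LYP-D3(BJ)/def2-SVP in the gas phase on path 3. How wide is the spread? The four values span a range of 1.2 kcal/mol between the lowest and the highest value of the barrier in electronic energy above the separated molecules at ωB97M-V/def2-TZVP//B3LYP-D3(BJ)/def2-SVP in the gas phase in the series.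

What do the pairs say, taken one at a time? For the two exo paths, the barrier in electronic energy above the separated molecules at ωB97M-V/def2-TZVP//B3LYP-D3(BJ)/def2-SVP in the gas phase on path 4, 21.8 kcal/mol, is higher than that on path 2, 20.7 kcal/mol. For the two endo paths, the barrier in electronic energy above the separated molecules at ωB97M-V/def2-TZVP//B3LYP-D3(BJ)/def2-SVP in the gas phase on path 1, 21.1 kcal/mol, and that on path 3, 21.9 kcal/mol, are about the same. Between the remaining pair of different orientation, from path 3 to path 2 the barrier in electronic energy above the separated molecules at ωB97M-V/def2-TZVP//B3LYP-D3(BJ)/def2-SVP in the gas phase goes down by 1.2 kcal/mol, from 21.9 kcal/mol to 20.7 kcal/mol.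

Do the products differ in energy? The computed values stand thus, in rising order of the reaction energy in electronic energy between the separate, relaxed molecules of the two sides at ωB97M-V/def2-TZVP//B3LYP-D3(BJ)/def2-SVP in the gas phase: path 2, -40.8 kcal/mol; path 3, -39.7 kcal/mol, and path 4, -39.4 kcal/mol, and path 1, -39.2 kcal/mol, about the same.

That leaves the two paths that share the bonds C1-C9 and C5-C4. How wide is their gap? In the calculation, the barrier in electronic energy above the separated molecules at ωB97M-V/def2-TZVP//B3LYP-D3(BJ)/def2-SVP in the gas phase of path 2 and that of path 1 lie 0.4 kcal/mol apart, which counts as about the same. As for the verdict, path 2 and path 1 lie too close to name a winner.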